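Question: for the shift of the cyano group in `C[O:6][C:2](=[O:3])[C:8]#N` from carbon to oxygen, how far does the barrier move when the level of theory is changed on fixed geometries?

Answer. The bonds change inside a ring of three atoms at the saddle point, made up of C2, O3 and C8. In the reactant `C[O:6][C:2](=[O:3])[C:8]#N` the carbonyl carbon C2 carries three neighbours: the methoxy oxygen O6, the carbonyl oxygen O3 and the cyano carbon C8. In the product `C[O+:6]=[C-:2][O:3][C:8]#N` the cyano carbon sits on O3, and C2 keeps only its two oxygen neighbours. Read from the drawings, C2-C8 breaks and O3-C8 forms. C2-O3 drops to a single bond, and O6-C2 rises to a double bond. The product is drawn with a positive formal charge on O6 and a negative one on C2, while the reactant is drawn without formal charges. The whole step is `C[O:6][C:2](=[O:3])[C:8]#N>>C[O+:6]=[C-:2][O:3][C:8]#N`.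

The saddle point and the minima on both sides of it were optimised at B3LYP-D3(BJ)/def2-SVP in the gas phase; every other level named below is a single point on those geometries. Two things are open. How high is the climb to the three-membered ring? And how much does that number move from one level to the next? On the convention, what follows is electronic energy at B3LYP-D3(BJ)/def2-SVP in the gas phase wherever nothing else is named, with each barrier counted from the minimum at the reactant end of the path.

The shifts come before the barriers. The dispersion term is taken by itself: at B3LYP-D3(BJ)/def2-SVP, in electronic energy, the D3(BJ) dispersion term moves the barrier, counted from the minimum at the reactant end of the path, by 0.3 kcal/mol, which counts as about the same. Next comes the second of the other levels, where the calculation gives the following result: in electronic energy in the gas phase, the change from B3LYP-D3(BJ)/def2-SVP to M06-2X/def2-TZVP//B3LYP-D3(BJ)/def2-SVP lowers the barrier, counted from the minimum at the reactant end of the path, by 1.9 kcal/mol. For the third of them, in electronic energy in the gas phase, the change from B3LYP-D3(BJ)/def2-SVP to ωB97M-V/def2-TZVP//B3LYP-D3(BJ)/def2-SVP moves the barrier, counted from the minimum at the reactant end of the path, by 0.8 kcal/mol, which counts as about the same.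

Now the barriers themselves, in the same order of levels. According to the calculation, on the geometries optimised at B3LYP-D3(BJ)/def2-SVP, the saddle point's and those of the minima on both sides, the barrier in electronic energy above the minimum at the reactant end of the path in the gas phase comes to 95.5 kcal/mol at B3LYP-D3(BJ)/def2-SVP, 95.3 kcal/mol at B3LYP/def2-SVP, 93.6 kcal/mol at M06-2X/def2-TZVP and 94.7 kcal/mol at ωB97M-V/def2-TZVP.

What is the energy of the product end of the path against the reactant end? At the geometry's own level the calculation gives a reaction energy in electronic energy between the minima at the two ends of the path at B3LYP-D3(BJ)/def2-SVP in the gas phase that comes to 64.7 kcal/mol. With the dispersion term left out it gives a reaction energy in electronic energy between the minima at the two ends of the path at B3LYP/def2-SVP//B3LYP-D3(BJ)/def2-SVP in the gas phase that comes to 64.3 kcal/mol. The next single point gives a reaction energy in electronic energy between the minima at the two ends of the path at M06-2X/def2-TZVP//B3LYP-D3(BJ)/def2-SVP in the gas phase that comes to 60.4 kcal/mol. The remaining single point gives a reaction energy in electronic energy between the minima at the two ends of the path at ωB97M-V/def2-TZVP//B3LYP-D3(BJ)/def2-SVP in the gas phase that comes to 61.7 kcal/mol.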